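At the saddle point of `N/[CH:3]=[C:9](/N)N[C:5](O)=[O:2]>>N[C@H:3]1[O:2][C@@:5]2(O)N[C@:9]21N` the reacting atoms C3, C9, C5 and O2 form a ring of four atoms. The steps of one class all share one pattern of changing bonds between the same elements; in this step a carbon-carbon bond forms, a carbon-oxygen bond forms, a carbon-carbon double bond becomes a single bond and a carbon-oxygen double bond becomes a single bond; the members are steps that start from one molecule, taken from a public data set and computed anew. For the class it counts which bonds change and which of them share an atom, nothing else in the molecule; no member has more than 9 non-hydrogen atoms. The reactant is an open-chain carbamic acid whose nitrogen carries a diaminovinyl group, and that unlabelled nitrogen joins C9 to C5. C3 is the vinyl end: it bears one hydrogen and an amino group and is double-bonded to C9. C9 bears another amino group. C5 is the acid carbon, with a hydroxyl group and the carbonyl oxygen O2 on it. In the step, C5-C9 forms, linking the acid carbon to the vinyl carbon that holds the nitrogen. C3-O2 forms, linking the carbonyl oxygen to the vinyl end. C9-C3 drops to a single bond, and C5-O2 drops to a single bond. The product has two rings sharing the new C5-C9 bond: a four-membered ring of C3, O2, C5 and C9, and a three-membered ring of C5, C9 and the nitrogen. C3 now bears O2 beside its hydrogen and amino group, O2 is an ether oxygen between C3 and C5, and C5 bears C9 beside its hydroxyl group and the nitrogen. C9 bears C3, C5, the nitrogen and its amino group. One level throughout, B3LYP-D3(BJ)/def2-SVP, gas phase, geometries and harmonic frequencies included; in this class one molecule passes through the saddle point; each barrier is taken from the minimum at the reactant end of the path. To the electronic barrier is added the change in zero-point energy, the energy that a molecule's vibrations keep even at absolute zero. -1.8 kcal/mol: that is the correction of this step, whose barrier is 76.1 kcal/mol in electronic energy and 74.3 kcal/mol with zero-point energy. The class is counted over 107 steps: their median correction is -1.6 kcal/mol, and four in five of them fall between -2.5 kcal/mol and -1.0 kcal/mol; the step told here lies inside that range. For a further step of the class: its electronic barrier less 1.6 kcal/mol, margin 0.9 kcal/mol: enough in at least four of five counted steps. What the median correction gives here, 74.5 kcal/mol, misses the computed 74.3 kcal/mol by 0.2 kcal/mol: inside the margin.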